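The bonds to be made and broken, named by their atom labels, are read from the drawn reaction `O=c1o[cH:5][cH:4][cH:6][c:3]1C(F)(F)F.FC(F)(F)[C:7]#[CH:8]>>O=C1O[C@@H:5]2[CH:4]=[CH:6][C@@:3]1(C(F)(F)F)[C:7](C(F)(F)F)=[CH:8]2`. The step drawn here, read from left to right, is a Diels-Alder reaction of a 2-pyrone with an alkyne. The pyrone `O=c1o[cH:5][cH:4][cH:6][c:3]1C(F)(F)F` is a six-membered ring of five carbons and one oxygen. In this ring the carbonyl carbon is bonded to the ring oxygen, the ring oxygen to C5, C5 to C4, C4 to C6, C6 to C3, and C3 back to the carbonyl carbon. C5, C4 and C6 each bear one hydrogen, while C3 bears a trifluoromethyl group and no hydrogen. In the alternating form of the ring, C3-C6 and C4-C5 are double bonds and C6-C4 is a single bond. The alkyne `[CH:8]#[C:7]C(F)(F)F` has the triple bond C7-C8: C7 bears the second trifluoromethyl group, and C8 bears one hydrogen. Two bonds form, C3-C7 and C5-C8, and each joins an end of the four-carbon stretch C3, C6, C4, C5 to a carbon of the alkyne. C3 pairs with C7, the alkyne carbon that bears the trifluoromethyl group, and C5 pairs with C8, the alkyne carbon that bears hydrogen. No bond breaks outright; the other four bonds change order. C3-C6 drops to a single bond, C4-C5 drops to a single bond, C6-C4 rises to a double bond, and C7-C8 drops to a double bond. The product `O=C1O[C@@H:5]2[CH:4]=[CH:6][C@@:3]1(C(F)(F)F)[C:7](C(F)(F)F)=[CH:8]2` holds a new six-membered carbon ring, C3, C7, C8, C5, C4, C6, with the carbonyl carbon and the ring oxygen linking C3 and C5 as a two-atom bridge. C3 now bears four carbons, one of them in its trifluoromethyl group, and C5 bears hydrogen, the ring oxygen, C4 and C8. B3LYP-D3(BJ)/def2-SVP, gas phase, for energies, geometries and harmonic frequencies alike; in this class two molecules meet at the saddle point, and both barriers count from the separated molecules. Vibrations keep half a quantum each even at absolute zero: the zero-point energy; its change on the way to the saddle point goes into the barrier. A correction of +0.6 kcal/mol leads from 19.2 kcal/mol in electronic energy to 19.8 kcal/mol with zero-point energy. 157 reactions of the class are counted: their median correction is +0.7 kcal/mol, and four of five run from +0.5 kcal/mol to +1.0 kcal/mol. A margin of 0.3 kcal/mol around the electronic barrier plus 0.7 kcal/mol took in at least four in five of these reactions: keep it for a further reaction. Here: 19.2 kcal/mol plus 0.7 kcal/mol makes 19.9 kcal/mol, against 19.8 kcal/mol computed: 0.1 kcal/mol apart, inside the margin.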